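`COC[C:10]1=[CH:6][CH2:8][S:7](=O)(=O)[CH2:4][CH:5]=[CH:3]1>>COC/[C:10]([CH:6]=[CH2:8])=[CH:3]/[CH:5]=[CH2:4].O=[S:7]=O`

`N#Cc1cccc([C:10]2=[CH:6][CH2:8][S:7](=O)(=O)[CH2:4][CH:5]=[CH:3]2)c1>>N#Cc1cccc(/[C:10]([CH:6]=[CH2:8])=[CH:3]/[CH:5]=[CH2:4])c1.O=[S:7]=O`

The two reactions drawn here belong to one class: read from left to right, each is a cheletropic loss of sulfur dioxide from a 2,7-dihydrothiepine 1,1-dioxide to a hexa-1,3,5-triene whose middle double bond is cis along the chain.

Both the methoxymethyl member and the 3-cyanophenyl member start from a seven-membered ring that holds one sulfonyl group and two carbon-carbon double bonds. In each reactant, S7 stands between the methylene carbons C8 and C4, and the ring runs on from C8 through C6, C10, C3 and C5 back to C4, with double bonds at C6-C10 and C3-C5. The bonds C8-S7 and C4-S7 break, and no new bond forms between atoms that were unbonded. C8-C6, C10-C3 and C5-C4 each rise to a double bond, while C6-C10 and C3-C5 each drop to a single bond. The one group that is changed sits on C10. In the methoxymethyl member, C10 carries a methylene carbon joined to a methoxy oxygen; in the 3-cyanophenyl member, it carries a benzene ring with a cyano group meta to the point of attachment. C10 keeps its three neighbours throughout, and neither C8 nor C4 is one of them: C10 stands two bonds from C8 and three from C4. Each reaction gives two products, sulfur dioxide, which holds S7 and its two oxygens, and an open-chain triene running C8, C6, C10, C3, C5, C4, with the group still on C10.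

The geometries come from the gas phase for both media; the kind of energy and the level stay the same throughout: electronic energy, at B3LYP-D3(BJ)/def2-SVP; for either member a barrier is the height above the reactant at its lowest located minimum; two barriers that lie 1.0 kcal/mol or less apart count as too close to call. The methoxymethyl member's barrier stands at 21.2 kcal/mol and the 3-cyanophenyl member's at 20.2 kcal/mol in the gas phase; the gap, 1.0 kcal/mol, is too close to call. In a conductor-like polarizable continuum model of acetonitrile, the methoxymethyl member has a barrier of 22.5 kcal/mol and the 3-cyanophenyl member one of 21.4 kcal/mol; between the two lies a gap of 1.1 kcal/mol, the 3-cyanophenyl member being the lower. With the change of medium the methoxymethyl member's barrier moves by +1.3 kcal/mol and the 3-cyanophenyl member's by +1.2 kcal/mol; with its sign, as the 3-cyanophenyl member's barrier less the methoxymethyl member's, the gap reads -1.0 kcal/mol and then -1.1 kcal/mol: a move of 0.1 kcal/mol. Taking the counted pairs of the class together, 128 pairs of 92 reactions, 1.2 kcal/mol is the median size of a barrier's move and 0.3 kcal/mol that of a gap's; eight of ten gaps move by 0.6 kcal/mol or less; taken over the 67 pairs whose gap is called in the gas phase: the same order in the conductor-like model of acetonitrile in 61, the other order in none, too close to call in 6; this pair is among those counted. Turning to a further pair of the class, take the gap in the gas phase as the estimate of the gap in the conductor-like model of acetonitrile, usually to within 0.6 kcal/mol; a barrier by itself moves by 1.2 kcal/mol in the median, at least twice as far as a gap (0.3 kcal/mol); the 0.6 kcal/mol comes from the spread of the gaps' moves and says nothing of the error of the continuum model. Here the gap moves by 0.1 kcal/mol, which is within the allowance of 0.6 kcal/mol; the order of the two is too close to call in the gas phase and called in the conductor-like model of acetonitrile, with the 3-cyanophenyl member the lower.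

How often such an estimate holds was counted on some computed cases of the class; for further cases it may hold less often.

Outside that comparison, on the same geometries, the more reliable ωB97M-V/def2-TZVP gives gas-phase barriers of 38.2 kcal/mol for the methoxymethyl member and 37.3 kcal/mol for the 3-cyanophenyl member.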